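On the scheme `CO[C:6]1=[C:7](OC(F)(F)F)[C@H:3]2CC[C@@H:5]1[C:8]2=[O:1]>>CO[C:6]1=[CH:5]CC[CH:3]=[C:7]1OC(F)(F)F.[C-:8]#[O+:1]` the bonds to deal with are C3-C8 and C5-C8: both break, and no pair of separate atoms gets joined. The starting material is a ketone built on a six-membered carbon ring. Going round that ring, C3 is joined to C7, C7 to C6 by the ring's double bond, C6 to C5, and two methylene carbons complete the way back from C5 to C3. The carbonyl carbon C8, double-bonded to O1, spans the ring as a single-atom link between C3 and C5. Each of those two ring carbons carries one hydrogen. C6, next to C5, bears a methoxy group, and C7, next to C3, bears a trifluoromethoxy group, each attached through its oxygen. Stripped of both its carbon neighbours, C8 departs with O1 as carbon monoxide, drawn with a triple bond C8-O1. The other product is a diene with no link left across the ring: C3-C7 and C6-C5 rise to double bonds, C7-C6 drops to a single bond, and C3 and C5 are now double-bond carbons with one hydrogen each. We have computed 53 reactions of this reaction's class ourselves and counted them into a card (the numbers of one class's reactions, counted together); as drawn, each of them is a cheletropic loss of carbon monoxide from a cyclic ketone to a diene; they all start from a norborn-2-en-7-one with hydrogen or a methoxy, methoxycarbonyl, methyl, phenyl or trifluoromethyl group on a double-bond carbon of the ring; they have 14 to 20 non-hydrogen atoms in all. From one of the card's reactions to the next the group on the other double-bond carbon changes. The setting: electronic energy, ωB97M-V/def2-TZVP//B3LYP-D3(BJ)/def2-SVP, the gas phase; a barrier is measured from the minimum at the reactant end of the path. With 37.9 kcal/mol as their median, eight of ten of the card's barriers fall between 36.0 kcal/mol and 39.9 kcal/mol. With each member left out in turn, the median of the others misses its barrier by 1.2 kcal/mol on the mean and comes within two kcal/mol for 81% of them. Made without this reaction, the estimate is 37.9 kcal/mol. 36.5 kcal/mol is the barrier from this reaction's own calculation. This barrier lies inside the span in which eight of ten of the card's barriers lie. By 1.4 kcal/mol the estimate is too high: a miss about as large as the card's mean error, 1.2 kcal/mol. Of the two breaking bonds the card counts, in each reaction, the shorter and the longer; at the saddle point, the shorter breaking bond (C3-C8 here) spans 2.03 Å to 2.10 Å over the card's middle eight tenths, is estimated at 2.07 Å and calculated at 2.06 Å; the longer breaking bond (C5-C8 here) spans 2.11 Å to 2.23 Å over the card's middle eight tenths, is estimated at 2.14 Å and calculated at 2.08 Å.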